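Bonds to make and break, read off the drawing: `C[C:1](/[CH:3]=[C:8](/c1ccc(F)cc1)[CH:7]=[CH2:6])=[C:9]=O>>C[C:1]1=[CH:3][C:8](c2ccc(F)cc2)=[CH:7][CH2:6][C:9]1=O`. C9-C6 is the one bond that forms, and it closes the ring; none breaks. The rest is reshuffling: C9-C1 drops to a single bond, C3-C8 drops to a single bond, and C7-C6 drops to a single bond, while C1-C3 rises to a double bond and C8-C7 rises to a double bond. As drawn, from left to right, this step is a six-electron ring closure of a dienylketene to a cyclohexa-2,4-dienone.

Substituents, for later: a methyl group sits on C1, the fluorophenyl group sits on C8, C9 carries the oxygen, and C6 is a methylene end. The product ring has six atoms.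

Charges are IAO charges and bond orders are Wiberg bond orders in the IAO basis, at B3LYP-D3(BJ)/def2-SVP. Open questions: how far apart are C9 and C6 at the transition state, how far has the new bond come, where do the other bonds stand, and what happens to the charges on the two ends?

Distance: the optimised transition state has C9-C6 at 2.23 Å at the transition state, against C9-C6 at 1.52 Å at the product end of the path. C9-C6 has made 25% of its change in bond order at the transition state, with a bond order of 0.26 for C9-C6. The two bonds headed for double show a bond order of 1.27 for C1-C3 and a bond order of 1.20 for C8-C7. The three headed for single show a bond order of 1.43 for C9-C1, a bond order of 1.50 for C3-C8 and a bond order of 1.64 for C7-C6.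

Charges: the open chain has C9 with a charge of 0.43 e at the reactant end of the path and C6 with a charge of -0.28 e. The ring-closing structure has C9 with a charge of 0.39 e at the transition state and C6 with a charge of -0.32 e.

Where on the path does this sit? The saddle point is early. Along the path the bonds change in one stage.

Now, how high is the climb? Unless something else is named, an energy here is an electronic energy at ωB97M-V/def2-TZVP on geometries from B3LYP-D3(BJ)/def2-SVP in the gas phase, and a barrier is counted from the minimum at the reactant end of the path. The calculation gives a barrier in electronic energy above the minimum at the reactant end of the path at ωB97M-V/def2-TZVP//B3LYP-D3(BJ)/def2-SVP in the gas phase that comes to 10.1 kcal/mol. And where does the step end? The closed ring comes with a reaction energy of -33.6 kcal/mol in electronic energy between the minima at the two ends of the path at ωB97M-V/def2-TZVP//B3LYP-D3(BJ)/def2-SVP in the gas phase.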